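The forecaster could see the structures of this step, the bonds that change, the level and the medium, and it could see no number from the calculation. The drawn reaction is `c1(cc(OC)nc(OC)c1)[C:5](c1cn(C)c2c1cccc2)=[CH2:2].[N:9](C)([CH2:1])C>>c1cccc2n(cc(c21)[C:5](c1cc(nc(OC)c1)OC)[CH2:2][CH2:1][N:9](C)C)C`.

In kind, the step is an addition of a carbon radical to the unsubstituted end of a vinyl arene.

Which bonds are involved? C2-C1 forms and C2-C5 becomes single. In the product, C5 carries two rings, a pyridine with two methoxy groups and a methylated indole.

What should the step release? The forecaster reasoned that a new carbon-carbon bond would form at the expense of the alkene pi bond. It expected a gain from a radical shared with two aromatic groups, although the aminoalkyl radical would give up its own stabilisation. The step should be clearly exothermic.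

Where should the transition state lie? The forecaster judged the radical strongly nucleophilic and the alkene strongly activated. It expected an early transition state with a long forming bond. It reasoned that the radical would have to give up part of its lone-pair delocalisation. From this it guessed a value for C2-C1 at the saddle.

How high should the barrier be? The forecaster reasoned that dispersion contact with the large aromatic surface would bind the two partners. It expected part of this binding to be lost at the saddle point. The forecaster assumed that the barrier between separated partners would be small, and it concluded that the lost contact would add to it. From this it guessed a figure for the barrier.

Now the calculation. Numbers mean gas-phase electronic energy, counted from the partners' complex.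

The neural network potential OrbMol v2 gave both geometries and energies.

How much energy does the step release? The step comes out with a reaction energy of -23.9 kcal/mol, from the first minimum to the last.

What is the barrier? The step faces a barrier of 6.4 kcal/mol. The blind guess of 7.0 kcal/mol for the barrier came out 0.6 kcal/mol too high. The barrier is counted from one arrangement and conformer of the partners, and a lower one is not ruled out.

What do the bonds look like on the two sides? The optimised reactants have C2-C5 measuring 1.33 Å in the path's first minimum and an N9-C1 distance of 1.38 Å at the reactant end. The optimised product has a C2-C1 separation of 1.55 Å in the path's last minimum, a C2-C5 distance of 1.50 Å at the end of the path and an N9-C1 distance of 1.45 Å at the path's end.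

And the transition state? Its computed structure shows a C2-C5 distance of 1.37 Å at the transition state, an N9-C1 distance of 1.38 Å at the transition state and a C2-C1 distance of 2.35 Å at the saddle point. The guess of 2.32 Å for C2-C1 turned out 0.03 Å too short. The potential approximates ωB97M-V with def2-TZVPD.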